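Which bonds have to be made and which broken in `C[N-:4][N+:8]#[C:1]C(F)(F)F.CCO[C:7]#[CH:6]>>CCO[c:7]1[n:4](C)[n:8][c:1](C(F)(F)F)[cH:6]1`? The step drawn here, read from left to right, is a 1,3-dipolar cycloaddition of a nitrile imine to an alkyne. You have two bonds to make, C1-C6 and N4-C7, and none to break outright.

Start on the left, with the two molecules. The first, `C[N-:4][N+:8]#[C:1]C(F)(F)F`, is a chain: a methyl group on N4, N4 joined to N8, N8 joined by a triple bond to C1, and a trifluoromethyl group on C1. N4 carries the formal negative charge and N8 the formal positive one. The second, `[CH:6]#[C:7]OCC`, has C7 and C6 joined by a triple bond, an ethoxy group bound through its oxygen to C7, and a hydrogen on C6.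

What joins to what? C1, the carbon end of the chain, takes C6, the alkyne carbon with the hydrogen. N4, the nitrogen end, takes C7, the alkyne carbon with the ethoxy group. And the bonds already there? N8-N4, C1-N8 and C6-C7 all remain links between their atoms. You see C1-N8 and C6-C7 drawn as triple bonds on the left and as ring bonds on the right. At the saddle point, the reacting atoms C1, C6, C7, N4 and N8 form a ring of five atoms.

What is new on the right? A pyrazole ring of five atoms, closed by the two new bonds and drawn with no formal charges. N8 bears its two ring bonds alone, C1 keeps the trifluoromethyl group, C6 its hydrogen, N4 its methyl group, and C7 its ethoxy group.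

Geometries from B3LYP-D3(BJ)/def2-SVP; on them electronic energies in the gas phase, barriers from the complex of the two partners. From the separated molecules this step's barrier at B3LYP-D3(BJ)/def2-SVP reads 0.4 kcal/mol; they first bind to a complex 7.1 kcal/mol below them, and from that complex the barriers here are counted. The depth of the complex is no sharp number here: in a double-zeta basis close partners borrow each other's basis functions, and that lowers both the complex and the transition state by a few kcal/mol against the separated molecules. The barrier of this step: 7.5 kcal/mol at B3LYP-D3(BJ)/def2-SVP; 11.2 kcal/mol at ωB97M-V/def2-TZVP; the move, +3.7 kcal/mol. Of its class 153 steps are computed alike: for them that move has a median of +1.8 kcal/mol, and eight of ten lie between +0.7 kcal/mol and +2.9 kcal/mol: this step lies over the upper end of that span. What to allow for on a next step of this class computed alike: 1.1 kcal/mol around the barrier at B3LYP-D3(BJ)/def2-SVP with the class's median added, as in eight of ten or more of these steps. For this step the sum did not come within the allowance: 9.3 kcal/mol, 1.9 kcal/mol from its barrier at ωB97M-V/def2-TZVP; with nothing added the two barriers lie 3.7 kcal/mol apart; this step is itself among the 153 steps counted.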